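`COc1cccc([C:2](=[O:9])[CH2:6][B:3](C)C)c1`

Read as drawn, the reactant has an aryl ring on the carbonyl carbon C2 and a dimethylboryl group on the neighbouring methylene carbon C6: `COc1cccc([C:2](=[O:9])[CH2:6][B:3](C)C)c1>>COc1cccc([C:2]([O:9][B:3](C)C)=[CH2:6])c1`. As drawn, from left to right, this step is a 1,3-shift of boron from carbon to oxygen in an alpha-boryl ketone.

What does the reactant hold at its reacting atoms? C2 is double-bonded to O9 and single-bonded to C6 and to a carbon of the aryl ring. That ring is a benzene ring with a methoxy group meta to the carbonyl substituent. C6 bears two hydrogens and links C2 to B3. B3 carries two methyl groups besides C6, which gives it three substituents and, as drawn, no bond to O9. O9 is bonded to C2 alone.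

Which bonds change, and between which atoms? Four bonds are involved. B3-O9 forms, joining boron to the carbonyl oxygen. B3-C6 breaks. C6-C2 rises to a double bond. C2-O9 drops to a single bond. No bond of the aryl ring, the methoxy group or the two methyl groups on boron changes in this step.

What is new in the product? It is a boron enolate, with a new oxygen-boron link and a new carbon-carbon double bond. C6 is now a terminal methylene end, and O9 now bridges C2 and B3.

Does any atom enter or leave? None does. There is one molecule on each side, the two species are isomers, and C6 bears two hydrogens on both sides.

Gas phase, electronic energies, barriers from the reactant at its lowest located minimum; the geometries come from B3LYP-D3(BJ)/def2-SVP. 10.0 kcal/mol at B3LYP-D3(BJ)/def2-SVP, 9.1 kcal/mol at ωB97M-V/def2-TZVP: this step's barrier moves by -0.9 kcal/mol between the two. The 41 steps of its class computed alike show -1.8 kcal/mol in the median for that change, eight of ten between -2.7 kcal/mol and -0.8 kcal/mol: this step lies inside that span. A next step of this class computed alike: its barrier at B3LYP-D3(BJ)/def2-SVP plus the class's median, give or take 1.0 kcal/mol, is what to expect at ωB97M-V/def2-TZVP: it held in eight of ten or more of these steps. On this step itself 10.0 kcal/mol with the median added gives 8.2 kcal/mol, 0.9 kcal/mol from the 9.1 kcal/mol at ωB97M-V/def2-TZVP: within that allowance; taken as it is, the barrier at B3LYP-D3(BJ)/def2-SVP misses that at ωB97M-V/def2-TZVP by 0.9 kcal/mol; this step is one of the 41 steps counted.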